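`[CH:4]#[N+:1][NH-:5].C[C:3](C)=[CH:9]Oc1ccccc1`

Start with what sits where. On the alkene partner, C3 carries two methyl groups, and C9, joined to it by the double bond, carries one hydrogen and the phenoxy group through its oxygen. On the other partner, C4 at one end carries one hydrogen, N1 in the middle has the formal plus charge, and N5 at the other end carries one hydrogen and the formal minus charge. The step as drawn: `[CH:4]#[N+:1][NH-:5].C[C:3](C)=[CH:9]Oc1ccccc1>>C[C:3]1(C)[CH:4]=[N:1][NH:5][C@H:9]1Oc1ccccc1`

The step drawn here, read from left to right, is a 1,3-dipolar cycloaddition of a nitrile imine to an alkene.

Reading the drawing, two bonds form: C4-C3 and N5-C9. C3-C9 drops to a single bond, and C4-N1 is drawn triple on the left and double on the right. The carbon with the two methyl groups meets the carbon end of the other partner, and the carbon with the phenoxy group meets the nitrogen end. At the saddle point the reacting atoms form a ring of five atoms.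

The saddle point and the minima on both sides were optimised at B3LYP-D3(BJ)/def2-SVP, and every other level here is a single point on those geometries. Open questions for later me: how high is the barrier at the geometry's own level, what do the two other levels give for this one saddle point, and how big is each shift?

Energies are given in electronic energy at B3LYP-D3(BJ)/def2-SVP in the gas phase and a barrier is counted from the separated molecules, unless something else is named. The starting value for this step is a 5.5 kcal/mol barrier at B3LYP-D3(BJ)/def2-SVP in the gas phase, in electronic energy, above the separated molecules. The first single point brings a 7.7 kcal/mol barrier at M06-2X/6-31G(d)//B3LYP-D3(BJ)/def2-SVP in the gas phase, in electronic energy, above the separated molecules. The second single point brings a 9.5 kcal/mol barrier at ωB97X-D/6-311+G(d,p)//B3LYP-D3(BJ)/def2-SVP in the gas phase, in electronic energy, above the separated molecules.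

Now the two sides of the reaction. The geometry's own level has a -63.3 kcal/mol reaction energy at B3LYP-D3(BJ)/def2-SVP in the gas phase, in electronic energy, between the separate, relaxed molecules of the two sides. The first single point has a -73.2 kcal/mol reaction energy at M06-2X/6-31G(d)//B3LYP-D3(BJ)/def2-SVP in the gas phase, in electronic energy, between the separate, relaxed molecules of the two sides. The second single point has a -69.6 kcal/mol reaction energy at ωB97X-D/6-311+G(d,p)//B3LYP-D3(BJ)/def2-SVP in the gas phase, in electronic energy, between the separate, relaxed molecules of the two sides.

Now the shifts in the barrier, in the same order of levels. From B3LYP-D3(BJ)/def2-SVP to M06-2X/6-31G(d)//B3LYP-D3(BJ)/def2-SVP the barrier, counted from the separated molecules, rises by 2.2 kcal/mol; both barriers are in electronic energy in the gas phase. For the second single point, from B3LYP-D3(BJ)/def2-SVP to ωB97X-D/6-311+G(d,p)//B3LYP-D3(BJ)/def2-SVP the barrier, counted from the separated molecules, rises by 4.0 kcal/mol; both barriers are in electronic energy in the gas phase.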